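Take the step `F[C:4]([CH:5]=[CH2:2])=[CH2:9].CS[C:1]1=[CH:3]C(=O)C=CC1=O>>CS[C@@:1]12C(=O)C=CC(=O)[C@@H:3]1[CH2:2][CH:5]=[C:4](F)[CH2:9]2` and start with what has to be made. Two bonds form, C2-C3 and C9-C1. Around them the drawing changes as well: C3-C1 drops to a single bond, C2-C5 drops to a single bond, C4-C9 drops to a single bond, and C5-C4 rises to a double bond. Look at the partners. The diene `[CH2:2]=[CH:5][C:4](=[CH2:9])F` bears the fluorine on C4, and the ring `CS[C:1]1=[CH:3]C(=O)C=CC1=O` bears the methylthio group on C1. In the product `CS[C@:1]12[CH2:9][C:4](F)=[CH:5][CH2:2][C@H:3]1C(=O)C=CC2=O` the new six-membered ring keeps the fluorine on C4.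

The step drawn here, read from left to right, is a Diels-Alder reaction. The saddle point on this path is endo, with the reacting atoms in a ring of six atoms.

Now, what do you mean when you say "the barrier" of this step? How high is it? From which starting point do you count? And what happens to the number when you change the method? Keep these questions apart, because one saddle point carries several correct numbers.

The level is ωB97M-V/def2-TZVP//B3LYP-D3(BJ)/def2-SVP in the gas phase, the energies are given in electronic energy and a barrier is counted from the separated molecules, unless something else is named. For this step the calculation gives a 15.1 kcal/mol barrier at ωB97M-V/def2-TZVP//B3LYP-D3(BJ)/def2-SVP in the gas phase, in electronic energy, above the separated molecules.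

What about the starting point? You can count from the separated molecules, or from the complex that the two partners form, the minimum at the reactant end of the path. That second zero gives an 18.9 kcal/mol barrier at ωB97M-V/def2-TZVP//B3LYP-D3(BJ)/def2-SVP in the gas phase, in electronic energy, above the complex of the two partners. How far apart do the two zeros lie at the level of the geometries? Counted from the complex of the two partners the barrier in electronic energy at B3LYP-D3(BJ)/def2-SVP in the gas phase is 6.0 kcal/mol higher than counted from the separated molecules. The depth of the complex is no sharp number here: in a double-zeta basis close partners borrow each other's basis functions, and that lowers both the complex and the transition state by a few kcal/mol against the separated molecules.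

Turn now to the method, and leave the structures alone. What does each method give? Keeping the structures of the saddle point and of the minima on both sides as B3LYP-D3(BJ)/def2-SVP gave them, the barrier in electronic energy above the separated molecules in the gas phase is 8.0 kcal/mol at B3LYP-D3(BJ)/def2-SVP, 12.0 kcal/mol at M06-2X/6-311+G(d,p), 8.5 kcal/mol at PBE0-D3(BJ)/def2-TZVP, 11.9 kcal/mol at ωB97X-D/def2-SVP and 15.1 kcal/mol at ωB97M-V/def2-TZVP.

How does each one stand against the level of the geometries? Going from B3LYP-D3(BJ)/def2-SVP to M06-2X/6-311+G(d,p)//B3LYP-D3(BJ)/def2-SVP, in electronic energy in the gas phase, raises the barrier, counted from the separated molecules, by 4.0 kcal/mol. Going from B3LYP-D3(BJ)/def2-SVP to ωB97X-D/def2-SVP//B3LYP-D3(BJ)/def2-SVP, in electronic energy in the gas phase, raises the barrier, counted from the separated molecules, by 3.9 kcal/mol. Going from B3LYP-D3(BJ)/def2-SVP to PBE0-D3(BJ)/def2-TZVP//B3LYP-D3(BJ)/def2-SVP, in electronic energy in the gas phase, moves the barrier, counted from the separated molecules, by 0.5 kcal/mol: the two values count as about the same.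

And where does the step lead? The path ends with a -40.5 kcal/mol reaction energy at ωB97M-V/def2-TZVP//B3LYP-D3(BJ)/def2-SVP in the gas phase, in electronic energy, between the minima at the two ends of the path. The calculation also has a -35.7 kcal/mol reaction energy at B3LYP-D3(BJ)/def2-SVP in the gas phase, in electronic energy, between the minima at the two ends of the path.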